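Let us begin with what sits on the reacting atoms. In the azide `[N-:6]=[N+:7]=[N:1]c1ccc(C(F)(F)F)cc1`, N1 carries the aryl ring, with a trifluoromethyl group para to the nitrogen. N7 is the central nitrogen, and N6 is the terminal one and bears nothing. In the diene `C=CC[CH:2]=[CH2:9]` we mark one vinyl end: C2 bears the allyl chain, and C9 is a methylene end. The other vinyl end stays a spectator in both drawings.

Now the fork. Two bonds form on each path, and the azide can lie on C2-C9 in two ways. One path, substituted carbon at substituted nitrogen, joins N1 to C2 and N6 to C9, and ends in `C=CC[C@H:2]1[CH2:9][N:6]=[N:7][N:1]1c1ccc(C(F)(F)F)cc1`. The other, substituted carbon at terminal nitrogen, joins N1 to C9 and N6 to C2, and ends in `C=CC[C@@H:2]1[CH2:9][N:1](c2ccc(C(F)(F)F)cc2)[N:7]=[N:6]1`. On either path C2-C9 drops to a single bond and N1-N7 drops to a single bond. Either way the reacting atoms N1, N7, N6, C9 and C2 form a ring of five atoms at the transition state.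

What would one say from the drawings alone? The forecaster reasoned that the trifluoromethyl group would lower the empty orbital of the azide, and that this orbital would pair with the filled orbital of the alkene. It reasoned that the empty orbital would be concentrated at N6 and the filled one at C9. Matching those large lobes should bond N6 to C9, and that should place C2 on N1. The forecaster argued that the aryl ring and the allyl chain would then share one corner of the forming ring, but it judged that the aryl ring could twist away. The forecaster expected that the electronic factor would win, and that the two barriers would lie close, with the substituted carbon at substituted nitrogen path lower.

What follows is electronic energy at ωB97M-V/def2-TZVP on geometries from B3LYP-D3(BJ)/def2-SVP in the gas phase wherever nothing else is named, with each barrier counted from the separated molecules. The blind forecast that the substituted carbon at substituted nitrogen path would have the lower barrier holds: the barrier in electronic energy above the separated molecules at ωB97M-V/def2-TZVP//B3LYP-D3(BJ)/def2-SVP in the gas phase on the substituted carbon at substituted nitrogen path, 17.3 kcal/mol, is lower than that on the substituted carbon at terminal nitrogen path, 18.5 kcal/mol. On the size of the gap, the blind forecast of 1.5 kcal/mol for the gap by which the substituted carbon at substituted nitrogen path would lie below the other, both barriers taken in electronic energy above the separated molecules at ωB97M-V/def2-TZVP//B3LYP-D3(BJ)/def2-SVP in the gas phase, came out 0.3 kcal/mol too large, which counts as a hit.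

We trace the forming bonds now, one path at a time, and bond orders are Wiberg bond orders in the IAO basis, at B3LYP-D3(BJ)/def2-SVP. With C2 facing N1, the optimised structure has lengths of 2.21 Å for N1-C2 and 2.09 Å for N6-C9 at the transition state of the substituted carbon at substituted nitrogen path. On average the two forming bonds stand at 35% of their change in bond order, with a synchronicity of 0.87 at the transition state of the substituted carbon at substituted nitrogen path. Moving to the path with C2 facing N6, the saddle point shows lengths of 2.18 Å for N1-C9 and 2.14 Å for N6-C2 at the transition state of the substituted carbon at terminal nitrogen path. On average the two forming bonds stand at 34% of their change in bond order, with a synchronicity of 0.93 at the transition state of the substituted carbon at terminal nitrogen path.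

With both saddle points on the board, we compare their heights: the barrier in electronic energy above the separated molecules at ωB97M-V/def2-TZVP//B3LYP-D3(BJ)/def2-SVP in the gas phase of the substituted carbon at terminal nitrogen path lies 1.2 kcal/mol above that of the substituted carbon at substituted nitrogen path. The substituted carbon at substituted nitrogen path is favoured over the substituted carbon at terminal nitrogen path, of the paths computed.

What do the two structures look like side by side? The mean share of their change in bond order that the two forming bonds have made at the transition state of the substituted carbon at substituted nitrogen path, 35%, and that at the transition state of the substituted carbon at terminal nitrogen path, 34%, are about the same. Next to that, the synchronicity at the transition state of the substituted carbon at substituted nitrogen path, 0.87, is smaller than that at the transition state of the substituted carbon at terminal nitrogen path, 0.93. The transition state is early in both paths.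

The two products come next on the board, and the reaction energy in electronic energy between the separate, relaxed molecules of the two sides at ωB97M-V/def2-TZVP//B3LYP-D3(BJ)/def2-SVP in the gas phase on the substituted carbon at substituted nitrogen path, -32.9 kcal/mol, is higher than that on the substituted carbon at terminal nitrogen path, -34.0 kcal/mol. We close with a second pair of barriers: the barrier in electronic energy above the separated molecules at B3LYP-D3(BJ)/def2-SVP in the gas phase on the substituted carbon at substituted nitrogen path, 10.7 kcal/mol, and that on the substituted carbon at terminal nitrogen path, 11.7 kcal/mol, are about the same.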